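What the forecaster could see was limited to the two drawn structures, the list of bonds that change, and the method to be used; no number of the calculation was available to it. The reactant is `C[C:3]1([C:8](=O)O)C[CH:2]=[N:6][NH:7]1`, a five-membered ring in which the quaternary carbon C3 carries a methyl group, the carboxyl carbon C8 and the ring nitrogen N7. Across one methylene group lies C2, drawn with a double bond to N6. The product is `C[C-:3]1C[C@@H:2]([C:8](=O)O)[N:6]=[NH+:7]1`. In it the carboxyl group stands on C2, C3 bears a formal negative charge, and N7 bears a formal positive charge. Two bonds are therefore at issue: C3-C8 breaks and C8-C2 forms, and the reacting atoms close a ring of four at the transition state.

From these drawings the forecaster reasoned that the product is charge-separated and poorly stabilised. It reasoned that such a product should lie high above the neutral reactant. The forecaster pictured the carboxyl carbon sliding over the methylene group and bridging both ring carbons at once. The forecaster argued that a strong carbon-carbon bond would be given up without compensation while charges are being separated, so that the barrier should be very large. On geometry, the forecaster thought that the high-lying product would pull the saddle point toward itself. The breaking bond was thus expected to be substantially stretched, and the forming bond was expected to be somewhat shorter yet still long. The transition state as a whole was expected to be late.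

The geometry of the located saddle point comes before any energy. The calculation gives lengths of 1.95 Å for C8-C2 and 2.13 Å for C3-C8 at the transition state. These values can be set against a C3-C8 distance of 1.54 Å at the reactant end of the path and a C8-C2 distance of 1.52 Å at the product end of the path. The stationary point carries a single imaginary frequency of 502i cm-1, and within that mode C8-C2 makes up 58% of the stretching of the two forming and breaking bonds in the imaginary mode.

How far each bond has changed is a separate question from its length, and it needs a definition: bond orders are Wiberg bond orders in the IAO basis and charges are IAO charges, at B3LYP-D3(BJ)/def2-SVP. By this measure the calculation gives a C8-C2 bond order of 0.49 at the transition state and a C3-C8 bond order of 0.37. Expressed as progress, C8-C2 has made 53% of its change in bond order, and C3-C8 has made 60% of its change in bond order. For the pair, on average the two forming and breaking bonds stand at 56% of their change in bond order. The calculation also gives a synchronicity of 0.93 at the transition state, and along the path the bonds change in one stage. The two ring bonds to nitrogen respond as well, with a C3-N7 bond order of 1.23 at the transition state and a C2-N6 bond order of 1.33, and the N6-N7 bond between them goes from single to double in the drawings. As for the migrating carbon, the calculation assigns 0.51 e on C8 at the reactant end of the path and 0.41 e on C8 at the transition state.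

The energies require a convention, stated once: what follows is electronic energy at ωB97M-V/def2-TZVP on geometries from B3LYP-D3(BJ)/def2-SVP in the gas phase wherever nothing else is named, with each barrier counted from the minimum at the reactant end of the path. For the climb to the saddle point the calculation gives a barrier of 53.6 kcal/mol in electronic energy above the minimum at the reactant end of the path at ωB97M-V/def2-TZVP//B3LYP-D3(BJ)/def2-SVP in the gas phase. For the step as a whole it gives a reaction energy of 27.0 kcal/mol in electronic energy between the minima at the two ends of the path at ωB97M-V/def2-TZVP//B3LYP-D3(BJ)/def2-SVP in the gas phase.

The individual items of the forecast can now be taken in turn. On the forming bond: the blind forecast of 2.05 Å for C8-C2 at the transition state came out 0.10 Å too long, which counts as a hit. On the breaking bond: the forecast of 2.15 Å for C3-C8 came out 0.02 Å too long, which counts as a hit. On the position of the saddle point along the path: the blind forecast that the transition state would be late does not hold: this is a central transition state. On the height of the barrier: the blind forecast of 65.0 kcal/mol for the barrier in electronic energy above the minimum at the reactant end of the path at ωB97M-V/def2-TZVP//B3LYP-D3(BJ)/def2-SVP in the gas phase came out 11.4 kcal/mol too high.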